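`C[c:7]1[n:5][cH:4][c:2](N)[nH:8]1`

A methyl group sits on C7 and an amino group on C2 in `C[c:7]1[n:5][cH:4][c:2](N)[nH:8]1`, an imidazole whose five-membered ring runs C7, N5, C4, C2, N8 and back to C7. C4 carries a hydrogen and stands between N5 and C2. N8 carries a hydrogen and stands between C2 and C7. N5 carries no hydrogen and stands between C7 and C4. C7 is flanked by both ring nitrogens, and the carbon of the methyl group is its one neighbour outside the ring. C2 is flanked by C4 and N8 and bears the amino nitrogen as its third neighbour. The step as drawn is `C[c:7]1[n:5][cH:4][c:2](N)[nH:8]1>>[H]/[N:8]=[C:2](\N)[CH:4]1[N:5]=[C:7]1C`. What is called its class here: steps of two public data sets, computed anew, whose bonds form, break and change in order between the same elements and in the same pattern as this one's.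

C7-C4 forms, a bond between two ring carbons that are both attached to N5 in the reactant. N8-C7 breaks, and the five-membered ring opens between those two atoms. C2-C4 drops to a single bond, and N8-C2 rises to a double bond. The methyl group remains on C7, the amino group remains on C2, and the hydrogens remain on C4 and N8: as drawn, no hydrogen and no substituent passes from one atom to another. New in the product `[H]/[N:8]=[C:2](\N)[CH:4]1[N:5]=[C:7]1C` is a three-membered ring of C4, N5 and C7, an azirine, with C7-N5 as its double bond and with C4-N5 and C7-C4 as its single bonds. C4 now bears the open chain through C2, and C2 is the carbon of an amidine group, with N8 as its imine nitrogen carrying the hydrogen.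

Geometries from B3LYP-D3(BJ)/def2-SVP; on them electronic energies in the gas phase, barriers from the minimum at the reactant end of the path. From M06-2X/def2-TZVP to ωB97M-V/def2-TZVP this step's barrier goes from 91.8 kcal/mol to 90.8 kcal/mol: by -1.0 kcal/mol. Over 52 steps of the class, computed alike, that change has a median of -1.0 kcal/mol; its middle eight tenths run from -1.5 kcal/mol to -0.6 kcal/mol: this step lies inside that span. In eight of ten or more of these steps the class's median, added to the barrier at M06-2X/def2-TZVP, gave the barrier at ωB97M-V/def2-TZVP to within 0.5 kcal/mol: on a next step of the class computed alike allow for that much. For this step the sum is 90.8 kcal/mol and the barrier at ωB97M-V/def2-TZVP 90.8 kcal/mol: 0.0 kcal/mol apart, within the allowance; with nothing added the two barriers lie 1.0 kcal/mol apart; this step is itself among the 52 steps counted.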